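`COC(=O)[CH:7]=[N+:4]=[N-:6].FC(F)(F)[C:8]#[CH:3]`

The ring of atoms to keep my eye on runs C7, N4, N6, C8, C3: five atoms at the saddle point, and every bond that changes in `COC(=O)[CH:7]=[N+:4]=[N-:6].FC(F)(F)[C:8]#[CH:3]>>COC(=O)[C@H:7]1[N:4]=[N:6][C:8](C(F)(F)F)=[CH:3]1` joins two of them. The step drawn here, read from left to right, is a 1,3-dipolar cycloaddition of a diazo compound to an alkyne. Now the two molecules, one at a time. The diazo compound is a methyl ester. Its three reacting atoms form a chain: C7 carries one hydrogen and the carbonyl carbon of the ester group, N4 in the middle has a formal plus charge, and N6 at the end has a formal minus charge. As drawn, C7-N4 and N4-N6 are both double bonds. The alkyne is a terminal one: C3 carries a hydrogen, C8 carries the trifluoromethyl group, and C3-C8 is the triple bond. The labels pair the ends of the two molecules like this: C7 meets C3, and N6 meets C8. Two bonds form, C7-C3 and N6-C8, and nothing breaks outright. C7-N4 drops to a single bond. C3-C8 drops from a triple to a double bond. N4 and N6 are drawn doubly bonded on both sides of the arrow. Inside the ester group and the trifluoromethyl group, every bond is drawn the same on both sides. The product is a neutral five-membered ring with its two nitrogens side by side, one nitrogen-nitrogen double bond and one carbon-carbon double bond, and the formal charges are gone. C7 is now a ring carbon with four single bonds, to its hydrogen, the ester group, N4 and C3, and it is drawn as a stereocentre. C3 bears its hydrogen and C8 its trifluoromethyl group, both on the new carbon-carbon double bond, while N4 and N6 bear nothing beyond the ring. In this class two molecules meet at the saddle point; level, geometries and harmonic frequencies: B3LYP-D3(BJ)/def2-SVP; ideal gases, 298.15 K, 1 atm each; barriers count from the separated molecules. From electronic to Gibbs free energy a barrier adds three changes: zero-point energy, thermal enthalpy, and entropy times minus the temperature. 11.7 kcal/mol in electronic energy, 23.8 kcal/mol in free energy: a correction of +12.1 kcal/mol. Two molecules become one unit at the saddle point, so free motion turns into vibration: the entropy term alone comes to +11.6 kcal/mol. 227 reactions of the class are counted: their median correction is +12.8 kcal/mol, and four of five run from +11.6 kcal/mol to +14.4 kcal/mol; here it lies inside that range. Adding 12.8 kcal/mol to the electronic barrier of each of these reactions gave the one in free energy to within 1.6 kcal/mol in at least four cases in five: the margin to keep. This reaction's own sum, 24.5 kcal/mol, misses the computed 23.8 kcal/mol by 0.7 kcal/mol: inside the margin.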